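Let us begin with the drawing on the board: `Oc1c(=O)c(C(O)=O)cn(CC2(c3c4c(n(c3)C)ccc[n:6]4)CCCC2)c1.C[CH2:5][Br:3]>>C1CCC(C1)(c1c2c(ccc[n+:6]2[CH2:5]C)n(C)c1)Cn1cc(c(c(c1)C(O)=O)=O)O.[Br-:3]`. The bicyclic part of the substrate is a six-membered ring fused to a five-membered ring, and the nitrogen of the five-membered ring carries a methyl group. What sits around N6? It lies in the six-membered ring and bears no hydrogen; its two neighbours are a ring carbon with a hydrogen and a ring-fusion carbon. One atom beyond that fusion carbon stands the carbon that carries the cyclopentane ring. And C5 in the bromoethane? It carries a methyl group and Br3. What has to change? N6-C5 forms and C5-Br3 breaks, and the product side shows a positive charge on N6 beside a bromide anion.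

The step is an SN2 attack on an alkyl halide by the ring nitrogen of a pyridine-type heteroarene.

What is the barrier, and is it one number? Which kind of energy do you quote, and where do you put the zero? From here on, barriers start from the separate molecules, in gas-phase electronic energy, save where noted. Both geometries and energies were computed with a neural network potential named OrbMol v2.

For this saddle point the computation returns a barrier that comes to 31.0 kcal/mol in electronic energy above the isolated molecules. Now leave the bare electronic energy and turn to the free energy. In the treatment of low modes after Grimme, each vibration's entropy lies between that of a harmonic oscillator and that of a free rotor, the softer the vibration the closer to the rotor, while zero-point energy and enthalpy stay harmonic. What does this do here? The barrier counted from the separate molecules climbs by 13.6 kcal/mol once free energy (Grimme's treatment of low modes, at 298 K and 1 atm) takes the place of electronic energy. You now have a barrier that comes to 44.6 kcal/mol in free energy above the separated molecules. One starting conformer underlies the barrier.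

Next, where does the count begin? You have two partners, so move the zero. The same saddle point now shows a barrier that comes to 37.0 kcal/mol in electronic energy above the complex of the two partners. How far apart do the two zeros lie? Counting from the partners' complex instead of the isolated molecules adds 6.0 kcal/mol to the electronic barrier. And the free energy on this zero? There the calculation shows a barrier that comes to 38.0 kcal/mol in free energy above the two partners' complex. The potential was built to copy ωB97M-V with def2-TZVPD.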